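The question is how high the barrier of `COc1cccc([C:7]2=[CH:9][CH2:8]N(C)[CH2:3]2)c1>>COc1cccc(-[c:7]2[cH:9][cH:8]n(C)[cH:3]2)c1.[H][H]` is, and what that number depends on.

In `COc1cccc([C:7]2=[CH:9][CH2:8]N(C)[CH2:3]2)c1` the ring nitrogen bears a methyl group and is bonded to both C3 and C8. C3 carries H3 and C8 carries H8, and each of these two carbons also keeps a second hydrogen. C3 is bonded to C7, which carries the methoxyphenyl group. C7 is joined by the double bond to C9, and C9 is bonded to C8. H8-C8 and C3-H3 break, and H8-H3 forms. C8-C9 and C7-C3 rise to double bonds, and C9-C7 drops to a single bond. As drawn, from left to right, this step is a loss of dihydrogen from a five-membered ring (a 1,4-elimination across the ring).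

The forecaster pictured H3 and H8 leaning toward each other across the ring, with C3-H3 and H8-C8 stretching. It thought that this arrangement should cost a great deal of energy. The forecaster argued that the nitrogen lone pair and the aryl group on C7 should ease that cost. For the balance of the step, the forecaster reasoned that forming the pyrrole ring should supply the driving force. It thought that trading C3-H3 and H8-C8 for H8-H3 and one new pi bond would be costly. The forecaster concluded that the products should lie above the reactant.

Any barrier needs a stated convention: unless something else is named, an energy here is an electronic energy at ωB97M-V/def2-TZVP on geometries from B3LYP-D3(BJ)/def2-SVP in the gas phase, and a barrier is counted from the reactant at its lowest located minimum. For this step the calculation gives a 48.0 kcal/mol barrier in electronic energy above the reactant at its lowest located minimum at ωB97M-V/def2-TZVP//B3LYP-D3(BJ)/def2-SVP in the gas phase. The blind forecast of 52.0 kcal/mol for the barrier in electronic energy above the reactant at its lowest located minimum at ωB97M-V/def2-TZVP//B3LYP-D3(BJ)/def2-SVP in the gas phase was 4.0 kcal/mol too high.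

A second starting point is open for the count, and it yields a 48.0 kcal/mol barrier in electronic energy above the minimum at the reactant end of the path at ωB97M-V/def2-TZVP//B3LYP-D3(BJ)/def2-SVP in the gas phase.

Next comes the level of theory, on unchanged geometries. The barrier in electronic energy above the reactant at its lowest located minimum in the gas phase, always with the saddle point and the minima on both sides as optimised at B3LYP-D3(BJ)/def2-SVP, comes to 45.9 kcal/mol at B3LYP-D3(BJ)/def2-SVP, 49.1 kcal/mol at ωB97X-D/def2-SVP, 49.4 kcal/mol at ωB97X-D/def2-TZVP and 48.0 kcal/mol at ωB97M-V/def2-TZVP. Measured against the level of the geometries themselves, going from B3LYP-D3(BJ)/def2-SVP to ωB97X-D/def2-SVP//B3LYP-D3(BJ)/def2-SVP, in electronic energy in the gas phase, raises the barrier, counted from the reactant at its lowest located minimum, by 3.2 kcal/mol. Against the same reference, going from B3LYP-D3(BJ)/def2-SVP to ωB97X-D/def2-TZVP//B3LYP-D3(BJ)/def2-SVP, in electronic energy in the gas phase, raises the barrier, counted from the reactant at its lowest located minimum, by 3.6 kcal/mol.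

The two sides of the step are separated by a reaction energy of 6.5 kcal/mol in electronic energy between the separate, relaxed molecules of the two sides at ωB97M-V/def2-TZVP//B3LYP-D3(BJ)/def2-SVP in the gas phase. The blind forecast of 7.0 kcal/mol for the reaction energy in electronic energy between the separate, relaxed molecules of the two sides at ωB97M-V/def2-TZVP//B3LYP-D3(BJ)/def2-SVP in the gas phase was 0.5 kcal/mol too high, which counts as a hit.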